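Which groups sit at the reacting atoms of `COC(=O)C[C@H:1](C(C)C)[C:7](=O)[CH:6]=[N+:4]=[N-:2]>>COC(=O)C[C@H:1](C(C)C)[CH:6]=[C:7]=O.[N:4]#[N:2]`? C6 carries a hydrogen and a diazo group, in which N4 bears the formal positive charge and N2 the formal negative charge, and it is bonded to C7, a ketone carbonyl carbon. C1, drawn as a stereocentre, bears an isopropyl group, a methylene group that leads on to a methyl ester, and C7.

The step drawn here, read from left to right, is a Wolff rearrangement.

What stands on each side? The reactant side holds one molecule, the diazo ketone `COC(=O)C[C@@H](C(=O)C=[N+]=[N-])C(C)C`. The product side holds two: the ketene `COC(=O)C[C@@H](C=C=O)C(C)C` and dinitrogen `N#N`.

Which bonds are gone? C6-N4 breaks, and N4 and N2 make up the dinitrogen molecule. C1-C7 breaks as well, in the same step.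

Which bond is new? C1-C6 forms. In the reactant C1 and C7 are neighbours, with C6 one bond beyond C7; on the product side C6 stands between C1 and C7.

What do the remaining drawn bonds between reacting atoms become? C7-C6, drawn single in the reactant, rises to a double bond, and C7 is the central carbon of the ketene. N4-N2, drawn double in the reactant, is drawn triple in dinitrogen.

Where are the formal charges on the product side? Both molecules there are drawn neutral, with no formal charge on any atom.

Both reaction energies are taken between the separate, relaxed molecules of the two sides, the reactant side's energy being taken off the product side's; a single level serves throughout, B3LYP-D3(BJ)/def2-SVP in the gas phase, for geometries and harmonic frequencies too; the class is one in which one molecule becomes two.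

This step has an electronic reaction energy of -20.3 kcal/mol; with zero-point energy it stands at -23.2 kcal/mol: a correction of -2.9 kcal/mol.

Zero-point energy is what vibrations hold even at absolute zero; one molecule ends as two, so some vibrations have turned into free motion, and the product side holds less zero-point energy.

Taking every class together, over 8,144 computed steps in which one molecule becomes two, none larger than 24 non-hydrogen atoms, the corrections have their median at -3.8 kcal/mol; -5.0 kcal/mol to -2.4 kcal/mol holds four in five; for any such step of a class not counted here: take 3.8 kcal/mol off its electronic reaction energy; margin 1.4 kcal/mol.

Narrowed to this class (110 counted steps) the median correction is -2.9 kcal/mol and four in five fall between -3.0 kcal/mol and -2.7 kcal/mol; the step told here stands inside that range.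

The reaction energy with zero-point energy of a further step of this class is estimated by its electronic reaction energy less 2.9 kcal/mol, the margin being 0.2 kcal/mol, that range's farthest reach from its median; it is the correction's spread that the margin measures: how accurate the reaction energy is at this level is another matter.

The coarser rule, worked on this step, gives -24.1 kcal/mol where the calculation has -23.2 kcal/mol: 0.9 kcal/mol apart, inside the coarser rule's margin of 1.4 kcal/mol.

The class's rule on this step: -20.3 kcal/mol less 2.9 kcal/mol gives -23.2 kcal/mol, which is the computed value to the tenth; the nearer estimate is the class's. With the geometries unchanged, a better level, ωB97M-V/def2-TZVP, gives this step an electronic reaction energy of -31.8 kcal/mol.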